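`COc1cccc([C:1]#[N+:9][CH-:4]/[C:3](C)=[N:5]/C)c1`

A methoxyphenyl group sits on C1, methyl groups sit on C3 and on N5, and C4 carries one hydrogen: `COc1cccc([C:1]#[N+:9][CH-:4]/[C:3](C)=[N:5]/C)c1>>COc1cccc(-[c:1]2[n:5](C)[c:3](C)[cH:4][n:9]2)c1`. The step drawn here, read from left to right, is a ring closure of a C-imidoyl nitrile ylide to an imidazole. The reactant, `C/[N:5]=[C:3](\C)[CH-:4][N+:9]#[C:1]c1cccc(OC)c1`, is an open chain attached to a benzene ring. The methoxy group on that ring stands meta to the ring carbon that bears C1, and neither the methoxy group nor the benzene ring is among the bonds that change. C1 is joined by a triple bond to N9, which carries the formal positive charge. N9 is joined by a single bond to C4, which carries the formal negative charge. C4 is joined by a single bond to C3, and C3 is joined by a double bond to N5. The chain runs C1, N9, C4, C3, N5, with C1 and N5 at its two ends and no bond between them. One bond forms in this step: C1-N5, which joins those two ends. No bond breaks outright. C1-N9 goes from a triple bond to a double bond, C3-N5 drops to a single bond, and C4-C3 rises to a double bond. The product, `COc1cccc(-[c:1]2[n:9][cH:4][c:3](C)[n:5]2C)c1`, carries no formal charges and has one new ring, a five-membered imidazole. In that ring C1 bears the methoxyphenyl group and stands between N5 and N9, and N9 carries no substituent. Geometries from B3LYP-D3(BJ)/def2-SVP; on them electronic energies in the gas phase, barriers from the reactant at its lowest located minimum. +0.5 kcal/mol: by so much this step's barrier moves from B3LYP-D3(BJ)/def2-SVP, 1.3 kcal/mol, to ωB97M-V/def2-TZVP, 1.8 kcal/mol. Among the 42 steps of its class computed alike the median move is -0.5 kcal/mol; between -0.9 kcal/mol and +1.0 kcal/mol lie eight of ten: this step lies inside that span. A small median move, -0.5 kcal/mol: what counts on a next step of this class computed alike is the allowance, 1.5 kcal/mol around the barrier at B3LYP-D3(BJ)/def2-SVP with the median added: it held in eight of ten or more of these steps. For this step too the sum came within the allowance: 0.8 kcal/mol, 1.0 kcal/mol from its barrier at ωB97M-V/def2-TZVP; taken as it is, the barrier at B3LYP-D3(BJ)/def2-SVP misses that at ωB97M-V/def2-TZVP by 0.5 kcal/mol; this step is one of the 42 steps counted.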